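I start with the drawing: `C/[N:5]=[CH:2]/[CH:6]=[CH:3]\[O:1][C:7](=O)c1cccc(F)c1>>C[N:5](/[CH:2]=[CH:6]\[CH:3]=[O:1])[C:7](=O)c1cccc(F)c1`. N5 carries a methyl group and is double-bonded to C2. C2 leads through C6 to C3. O1 sits on C3, at the far end of that chain. O1 also carries the acyl group. C7 is the carbonyl carbon of that group. C7 bears a fluorinated benzene ring. On the right-hand side N5 holds the methyl group, C2 and C7. O1 is now an aldehyde oxygen on C3. C7 keeps its carbonyl oxygen and its ring.

The step drawn here, read from left to right, is a 1,5-shift of an acyl group from oxygen to nitrogen.

I write down the bonds. N5-C7 forms. O1-C7 breaks. C2-C6 rises to a double bond. C3-O1 rises to a double bond. N5-C2 drops to a single bond. C6-C3 drops to a single bond.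

Now the forecast, made from the structures alone. The forecaster reasoned, probably mistakenly since an N-alkyl imine nitrogen has a free lone pair and is reasonably nucleophilic, that N5 would be a poor nucleophile. It reasoned that this would push the barrier up. The forecaster thought the fluorinated ring would make C7 somewhat more electrophilic. It expected O1 to leave only once the bond to N5 had developed. The forecaster concluded that N5-C7 would form first and that O1-C7 would break afterwards. It pictured two stages around a single transition state. The forecaster judged that the transition state would sit roughly midway.

Now the path itself. I need the conventions in place. Barriers are counted from the minimum at the reactant end of the path; unless something else is named they are given in electronic energy, in the gas phase, at B3LYP-D3(BJ)/def2-SVP. The bond orders are of Wiberg's kind, in the IAO basis and the charges are IAO charges.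

I look at N5-C7 and O1-C7. At 1% of the stretch of the path in which the bonds change the electronic energy at B3LYP-D3(BJ)/def2-SVP in the gas phase is 2.4 kcal/mol above the minimum at the reactant end of the path, with N5-C7 at 2.38 Å (bond order 0.08), O1-C7 at 1.40 Å (0.93).

Where does the transition state lie? The transition state comes at 35% of the stretch of the path in which the bonds change. On the placing of that saddle point: the blind forecast that the transition state would be central does not hold: judged by how far the bond changes have come at the transition state, 37% on average (under 40% early, over 60% late), the transition state is early; the per cent of the stretch says where it lies on the way, which is another measure.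

How high is the saddle point? The calculation gives a barrier of 9.5 kcal/mol in electronic energy above the minimum at the reactant end of the path at ωB97M-V/def2-TZVP//B3LYP-D3(BJ)/def2-SVP in the gas phase. Beside it stands a barrier of 8.0 kcal/mol in electronic energy above the minimum at the reactant end of the path at B3LYP-D3(BJ)/def2-SVP in the gas phase. The blind forecast of 27.0 kcal/mol for the barrier in electronic energy above the minimum at the reactant end of the path at B3LYP-D3(BJ)/def2-SVP in the gas phase came out 19.0 kcal/mol too high.

Do N5-C7 and O1-C7 change together or one after the other? The blind forecast that N5-C7 would change before O1-C7 along the path stays open: the calculation does not settle it. The forecast that the path would run in two stages does not hold: along the path the bonds change in one stage.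

I look again at N5-C7 and O1-C7. At 99% of the stretch of the path in which the bonds change the electronic energy at B3LYP-D3(BJ)/def2-SVP in the gas phase is 4.0 kcal/mol below the minimum at the reactant end of the path, with N5-C7 at 1.45 Å (bond order 0.95), O1-C7 at 2.50 Å (0.04). Computed for the whole step, there is a reaction energy of -5.5 kcal/mol in electronic energy between the minima at the two ends of the path at B3LYP-D3(BJ)/def2-SVP in the gas phase.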